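`C=C[N:8]=[N+:6]=[N-:5].Fc1cccc([C:3]#[CH:4])c1`

Look for N8-C4 and N5-C3 in this reaction, and ask on which side of the arrow you find them: `C=C[N:8]=[N+:6]=[N-:5].Fc1cccc([C:3]#[CH:4])c1>>C=C[n:8]1[n:6][n:5][c:3](-c2cccc(F)c2)[cH:4]1`. As drawn, from left to right, this step is a 1,3-dipolar cycloaddition of an azide to an alkyne.

Start on the left. What is the azide here? It is a chain of three nitrogens, N8, N6 and N5, with a formal plus charge on N6 and a formal minus charge on N5, and N8 carries a vinyl group. And its partner? That is a terminal alkyne: C4 bears a hydrogen, and C3 bears a benzene ring with a fluorine meta to the alkyne.

Now cross to the right, where you have one molecule. Which bonds are new? N8-C4 forms, so the nitrogen with the vinyl group meets the carbon with the hydrogen. N5-C3 forms, so the nitrogen end with the formal minus charge meets the carbon with the fluorinated ring. Which bonds are gone? You will find no pair of labelled atoms bonded on the left and apart on the right. What has become of C4-C3, then? Triple on the left, it is written as a double bond on the right, inside the new ring. That ring is a triazole of five atoms, N8, N6, N5, C3 and C4, and the product carries no formal charges.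

Everything here is at B3LYP-D3(BJ)/def2-SVP in the gas phase, the geometries and harmonic frequencies too; throughout this class two molecules become one; a reaction energy here is the product side's energy less the reactant side's, taken between the separate, relaxed molecules of the two sides; free energies are for ideal gases at 298.15 K, each species at 1 atm. The electronic reaction energy of this step, -73.2 kcal/mol, becomes -55.4 kcal/mol in free energy: the correction amounts to +17.8 kcal/mol. +14.3 kcal/mol is the entropy term by itself: two freely moving molecules have become one, which trades translation and rotation for vibration; the remaining +3.5 kcal/mol of the correction comes from zero-point energy and thermal enthalpy. Over 22,021 computed steps of every class in which two molecules become one (up to 28 non-hydrogen atoms), +18.1 kcal/mol is the median correction, and from +16.1 kcal/mol to +19.7 kcal/mol lie four in five; without a class to go by, the estimate is the electronic reaction energy plus 18.1 kcal/mol, give or take 2.0 kcal/mol. That count is mostly of cycloadditions, though, and a whole class of any kind can lie outside its margin, often at about 15 kcal/mol. In this class by itself 427 steps are counted: a median correction of +18.3 kcal/mol, with four in five from +16.9 kcal/mol to +19.8 kcal/mol; the step told here stands inside that range. For a further step of the class: add 18.3 kcal/mol to its electronic reaction energy to obtain the one in free energy; margin 1.5 kcal/mol (how far that range reaches from its median); what the margin covers is the correction's spread, not the error of a reaction energy. The coarser rule, worked on this step, gives -55.1 kcal/mol where the calculation has -55.4 kcal/mol: 0.3 kcal/mol apart, inside the coarser rule's margin of 2.0 kcal/mol. Worked with the class's median, -73.2 kcal/mol plus 18.3 kcal/mol comes to -54.9 kcal/mol, 0.5 kcal/mol from the computed -55.4 kcal/mol, inside the class's margin of 1.5 kcal/mol; on this step the rule by the count of molecules is the closer of the two.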